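`O=[N+]([O-])c1ccc([N+:7]([CH-:2][CH:1]=[CH2:8])=[CH2:6])cc1`

Let's hold everything still except one position, the group on N7. We try nine groups there, in this order: 4-nitrophenyl, 4-methoxyphenyl, phenyl, 4-acetylphenyl, trifluoromethyl, 4-(methoxycarbonyl)phenyl, 4-chlorophenyl, 4-cyanophenyl and 4-bromophenyl.

Here is the first of them on the board: `O=[N+]([O-])c1ccc([N+:7]([CH-:2][CH:1]=[CH2:8])=[CH2:6])cc1>>O=[N+]([O-])c1ccc([N:7]2[CH:2]=[CH:1][CH2:8][CH2:6]2)cc1`. We read across the arrow. C6 and C8 are the two ends of the chain, and C6-C8 forms. C2-C1 rises to a double bond, while N7-C6 drops to a single bond and C1-C8 drops to a single bond. The reactant as drawn carries a formal positive charge on N7 and a formal negative charge on C2, and the product carries neither. The product as drawn holds a five-membered ring, and the nitrogen in that ring keeps the varied group.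

What differs from member to member? In all nine, the varied group hangs on N7, and N7 stays bonded to C2 and C6 on both sides of the arrow. The trifluoromethyl member forms a group of its own: `FC(F)(F)[N+:7]([CH-:2][CH:1]=[CH2:8])=[CH2:6]>>FC(F)(F)[N:7]1[CH:2]=[CH:1][CH2:8][CH2:6]1`. Its N7 bears a carbon with three fluorines and no phenyl ring. The other eight carry a phenyl ring on N7. In seven of those, a group sits on the ring carbon opposite N7, and in the phenyl member that place holds hydrogen. Among the seven, the 4-chlorophenyl and 4-bromophenyl members carry a halogen, the 4-acetylphenyl and 4-(methoxycarbonyl)phenyl members a carbonyl group, and the 4-nitrophenyl and 4-cyanophenyl members a group containing nitrogen. The 4-methoxyphenyl member has a methyl group bonded through oxygen.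

So we have two questions on the board. How high is the climb to close C6-C8 in each member? And what else moves from member to member along with it?

For the energies that come, the level is ωB97M-V/def2-TZVP//B3LYP-D3(BJ)/def2-SVP in the gas phase and the energies are given in electronic energy, unless something else is named; a barrier is counted from the minimum at the reactant end of the path. Taking all nine members at once, in rising order of the barrier in electronic energy above the minimum at the reactant end of the path at ωB97M-V/def2-TZVP//B3LYP-D3(BJ)/def2-SVP in the gas phase: the trifluoromethyl member, 4.7 kcal/mol; the 4-cyanophenyl member, 7.6 kcal/mol, and the 4-nitrophenyl member, 7.6 kcal/mol, and the 4-acetylphenyl member, 7.9 kcal/mol, and the 4-(methoxycarbonyl)phenyl member, 8.0 kcal/mol, and the 4-bromophenyl member, 8.0 kcal/mol, and the 4-chlorophenyl member, 8.1 kcal/mol, and the phenyl member, 8.3 kcal/mol, and the 4-methoxyphenyl member, 8.4 kcal/mol, about the same. We write up a range of 3.7 kcal/mol between the lowest and the highest value of the barrier in electronic energy above the minimum at the reactant end of the path at ωB97M-V/def2-TZVP//B3LYP-D3(BJ)/def2-SVP in the gas phase in the series. Beside it goes a range of 2.9 kcal/mol between the lowest and the highest value of the barrier in electronic energy above the minimum at the reactant end of the path at B3LYP-D3(BJ)/def2-SVP in the gas phase in the series.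

Now one quantity at a time. How far apart in energy do the two ends of the arrow lie? The calculation finds a reaction energy for the 4-nitrophenyl member of -52.2 kcal/mol in electronic energy between the minima at the two ends of the path at ωB97M-V/def2-TZVP//B3LYP-D3(BJ)/def2-SVP in the gas phase. Beside that we put a reaction energy for the 4-methoxyphenyl member of -45.7 kcal/mol in electronic energy between the minima at the two ends of the path at ωB97M-V/def2-TZVP//B3LYP-D3(BJ)/def2-SVP in the gas phase. Next comes a reaction energy for the phenyl member of -47.7 kcal/mol in electronic energy between the minima at the two ends of the path at ωB97M-V/def2-TZVP//B3LYP-D3(BJ)/def2-SVP in the gas phase. Then we add a reaction energy for the 4-acetylphenyl member of -50.5 kcal/mol in electronic energy between the minima at the two ends of the path at ωB97M-V/def2-TZVP//B3LYP-D3(BJ)/def2-SVP in the gas phase. The column closes with a reaction energy for the trifluoromethyl member of -58.5 kcal/mol in electronic energy between the minima at the two ends of the path at ωB97M-V/def2-TZVP//B3LYP-D3(BJ)/def2-SVP in the gas phase.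

Then the new bond itself: how far apart are its two carbons at the saddle point? As we look inside the saddle point, the charges are IAO charges and the bond orders are of Wiberg's kind, in the IAO basis, at B3LYP-D3(BJ)/def2-SVP. The transition state is early in all nine members. The optimised structures have C6-C8 measuring 2.56 Å at the transition state of the trifluoromethyl member and C6-C8 measuring 2.52 Å at the transition state of the 4-nitrophenyl member. Beside them stand C6-C8 measuring 2.48 Å at the transition state of the phenyl member and C6-C8 measuring 2.47 Å at the transition state of the 4-methoxyphenyl member.

What about the charges on the two atoms that meet? The calculation places C8 with a charge of -0.32 e at the transition state of the trifluoromethyl member, C8 with a charge of -0.33 e at the transition state of the phenyl member and C8 with a charge of -0.34 e at the transition state of the 4-methoxyphenyl member. At the other atom of the pair we read C6 with a charge of -0.28 e at the transition state of the trifluoromethyl member and C6 with a charge of -0.28 e at the transition state of the 4-methoxyphenyl member.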